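`c1ccc([C:3]#[N+:2][CH2-:1])cc1.CCOC[C:5]#[CH:7]`

The bonds to make are C3-C7 and C1-C5, and this is the drawing they come from: `c1ccc([C:3]#[N+:2][CH2-:1])cc1.CCOC[C:5]#[CH:7]>>CCOC[C:5]1=[CH:7][C:3](c2ccccc2)=[N:2][CH2:1]1`. The step drawn here, read from left to right, is a 1,3-dipolar cycloaddition of a nitrile ylide to an alkyne.

On the left stands the ylide `[CH2-:1][N+:2]#[C:3]c1ccccc1`: a benzene ring on C3, C3 triply bonded to N2, and N2 bonded to the methylene carbon C1. N2 carries the formal plus charge and C1 the formal minus charge. Its partner is `[CH:7]#[C:5]COCC`, a terminal alkyne: C7 is the end carbon with one hydrogen, and C5 carries an ethoxymethyl group.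

On the right stands one molecule, `CCOC[C:5]1=[CH:7][C:3](c2ccccc2)=[N:2][CH2:1]1`, with neither formal charge left. It is a five-membered ring with one nitrogen and two double bonds. C3-C7 joins the carbon with the benzene ring to the end carbon of the alkyne. C1-C5 joins the methylene carbon of the ylide to the alkyne carbon with the ethoxymethyl group. Nothing falls off, and no single bond has to break. What goes is one bond out of each triple bond: C5 and C7 are doubly bonded in the product, and C3 is doubly bonded to N2. C1 is now a ring methylene with two hydrogens, between N2 and C5.

The comparison is of electronic energies in the gas phase; reaction energies are differences between the separate, relaxed molecules of the two sides; one set of geometries, optimised at B3LYP-D3(BJ)/def2-SVP, serves both levels. This step's reaction energy reads -95.5 kcal/mol at B3LYP-D3(BJ)/def2-SVP and -98.0 kcal/mol at ωB97M-V/def2-TZVP, a shift of -2.5 kcal/mol. Over 296 counted steps of this class, the median shift is -2.9 kcal/mol, with eight of ten between -4.5 kcal/mol and -2.2 kcal/mol; this step is among those counted and lies inside that span. With a further step of this class in hand, take 2.9 kcal/mol off its reaction energy at B3LYP-D3(BJ)/def2-SVP to estimate the one at ωB97M-V/def2-TZVP, usually to within 1.6 kcal/mol, that span's farthest reach from its median; it is the shift's spread that the margin measures: how near either level comes to the true value is another matter. For this step the rule yields -95.5 kcal/mol less 2.9 kcal/mol, that is -98.4 kcal/mol, against -98.0 kcal/mol at ωB97M-V/def2-TZVP; the difference, 0.4 kcal/mol, is inside the margin.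

How often such an estimate holds was counted on some computed cases of the class; for further cases it may hold less often.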